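Which bonds change in the step `CC[C@H:2]1[CH:8]=[N:9][CH2:5]1>>CC/[CH:2]=[CH:8]\[N:9]=[CH2:5]`, and what barrier does the calculation give for it?

C2 bears an ethyl group and one hydrogen, C8 next to it bears one hydrogen, C5 is a ring methylene, and N9 bears no group at all. The step drawn here, read from left to right, is a four-electron ring opening of a 1-azetine.

The reactant is a neutral ring of four atoms, joined in the order C2, C8, N9, C5 and back to C2. It holds one double bond, C8-N9, between the ring carbon C8 and the ring nitrogen. The other three ring bonds are single: C2-C8, N9-C5 and C2-C5. C2 is the one stereocentre of the reactant, and its four different neighbours are the hydrogen, the ethyl group, C8 and C5. The ethyl group lies outside the ring, and none of its own bonds changes.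

Four bonds change between the labelled atoms. C2-C5 breaks and the ring opens. C2-C8 rises to a double bond, N9-C5 rises to a double bond, and C8-N9 drops to a single bond. No bond forms between atoms that were apart in the reactant, and every hydrogen stays on its carbon. The product is an open chain and one molecule still, an isomer of the reactant. C5 is now a terminal methylene on N9, C2 has lost its stereocentre, and the ethyl group on C2 is drawn cis to N9 across C2-C8.

Counted from the reactant at its lowest located minimum: electronic energies, gas phase, geometries from B3LYP-D3(BJ)/def2-SVP throughout. 38.3 kcal/mol at B3LYP/def2-SVP, 37.9 kcal/mol at B3LYP-D3(BJ)/def2-SVP: this step's barrier moves by -0.4 kcal/mol between the two. The class's own record, 328 steps computed alike: a median move of -0.3 kcal/mol, eight of ten from -1.3 kcal/mol to +0.3 kcal/mol: this step lies inside that span. The class's median move, -0.3 kcal/mol, is small: what counts on a next step of this class computed alike is the allowance: the barrier at B3LYP/def2-SVP with the median added came within 1.0 kcal/mol of the barrier at B3LYP-D3(BJ)/def2-SVP in eight of ten or more of these steps. On this step itself 38.3 kcal/mol with the median added gives 38.0 kcal/mol, 0.1 kcal/mol from the 37.9 kcal/mol at B3LYP-D3(BJ)/def2-SVP: within that allowance.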